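`[CH:3]#[N+:4][CH2-:7].O=[N+]([O-])c1ccc([C:9]#[CH:1])cc1>>O=[N+]([O-])c1ccc([C:9]2=[CH:1][CH:3]=[N:4][CH2:7]2)cc1`

`[CH:3]#[N+:4][CH2-:7].COC[C:9]#[CH:1]>>COC[C:9]1=[CH:1][CH:3]=[N:4][CH2:7]1`

Each of the two reactions drawn here, read from left to right, is a 1,3-dipolar cycloaddition of a nitrile ylide to an alkyne.

The single change between the two drawings is the group on C9. In the 4-nitrophenyl member, C9 is bonded directly to a carbon of a benzene ring, and a nitro group stands on the ring position para to C9. In the methoxymethyl member, C9 is bonded to a methylene carbon, which carries an oxygen with a methyl group on it. Everything else is shared. The ylide is the same small molecule in both: C3 is a carbon with one hydrogen, triple-bonded to N4, which carries the positive charge, and N4 is bonded to C7, a methylene end with the negative charge. The alkyne has its triple bond between C1, which bears a hydrogen, and C9. Two bonds form, C3-C1 and C7-C9, and no bond breaks as drawn. C1-C9 is a triple bond in the alkyne and a double bond in the product, and C3-N4 likewise goes from triple to double. The changed group stands directly on an atom that takes on a new bond. Each product is a five-membered ring of four carbons and one nitrogen, with an imine double bond in it and the varied group on its ring alkene.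

Each structure is the one optimised at B3LYP-D3(BJ)/def2-SVP, whatever the level of its energy; two barriers that lie 1.0 kcal/mol or less apart count as too close to call; electronic energy and the gas phase apply to every barrier here; for either member a barrier is the height above the separated molecules.

At M06-2X/def2-TZVP one finds a barrier of 6.9 kcal/mol for the 4-nitrophenyl member and of 8.1 kcal/mol for the methoxymethyl member, a gap of 1.2 kcal/mol with the 4-nitrophenyl member as the lower.

At ωB97M-V/def2-TZVP, the 4-nitrophenyl member has a barrier of 7.3 kcal/mol and the methoxymethyl member one of 7.8 kcal/mol: 0.5 kcal/mol apart, and so too close to call.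

Between M06-2X/def2-TZVP and ωB97M-V/def2-TZVP the two barriers move by +0.4 kcal/mol (the 4-nitrophenyl member) and -0.3 kcal/mol (the methoxymethyl member); with its sign, as the methoxymethyl member's barrier less the 4-nitrophenyl member's, the gap reads +1.2 kcal/mol and then +0.5 kcal/mol: a move of 0.7 kcal/mol.

Over 327 counted pairs, made of 302 reactions of this class, by size, the median move is 0.4 kcal/mol for a barrier and 0.2 kcal/mol for a gap, and eight gaps of ten move by 0.3 kcal/mol or less; taken over the 203 pairs whose gap is called at M06-2X/def2-TZVP: the same order at ωB97M-V/def2-TZVP in 195, the other order in none, too close to call in 8; this pair is among those counted.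

For a further pair of this class, carry the gap over from M06-2X/def2-TZVP to ωB97M-V/def2-TZVP unchanged and allow 0.3 kcal/mol, which covers eight cases of ten; a single barrier is another matter: its median move, 0.4 kcal/mol, is at least twice the gap's, 0.2 kcal/mol; how true either level is lies outside these numbers.

With 0.7 kcal/mol, the move of this pair's gap lies beyond the allowance of 0.3 kcal/mol; and the order that is called at M06-2X/def2-TZVP cannot be called at ωB97M-V/def2-TZVP.

How often such an estimate holds was counted on some computed cases of the class; for further cases it may hold less often.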